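A: Start with what is drawn: `C[Se@@:4](=[O:8])[C:5](C)(C)[CH2:7]C#N>>C[Se:4][OH:8].C[C:5](C)=[CH:7]C#N`. Se4 carries a methyl group and a doubly bonded O8. C5 carries two methyl groups. C7, its neighbour, carries the cyano group and H7.

B: Which bonds change?

A: H7-O8 forms, while H7-C7 and C5-Se4 break. C7-C5 rises to a double bond, and Se4-O8 drops to a single bond.

A: The step drawn here, read from left to right, is a selenoxide syn elimination.

B: What would one expect from those groups?

A: The forecaster pictured a closed loop of electrons with no charged intermediate. The forecaster thought that the two methyl groups on C5 should weaken the bond to selenium. The forecaster argued that the cyano group should make H7 more acidic. It reasoned that the carbon-selenium bond would still have to break largely, so the barrier should stay clear of zero.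

B: And the balance of the step?

A: The forecaster judged that the new oxygen-hydrogen and carbon-carbon pi bonds should outweigh the bonds lost. The forecaster expected conjugation of the cyano group with the new double bond to add driving force, and it expected a downhill step overall.

B: How high is the saddle point, then?

A: First the convention: unless something else is named, barriers are counted from the reactant at its lowest located minimum and given in electronic energy, in the gas phase, at ωB97M-V/def2-TZVP//B3LYP-D3(BJ)/def2-SVP. The calculation puts the step at an 18.2 kcal/mol barrier above the reactant at its lowest located minimum, in electronic energy at ωB97M-V/def2-TZVP//B3LYP-D3(BJ)/def2-SVP in the gas phase. The blind forecast of 19.0 kcal/mol for the barrier in electronic energy above the reactant at its lowest located minimum at ωB97M-V/def2-TZVP//B3LYP-D3(BJ)/def2-SVP in the gas phase proved 0.8 kcal/mol too high, which counts as a hit.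

B: What do other levels give on those same geometries?

A: On the geometries optimised at B3LYP-D3(BJ)/def2-SVP, the saddle point's and those of the minima on both sides, the barrier in electronic energy above the reactant at its lowest located minimum in the gas phase comes to 11.9 kcal/mol at B3LYP-D3(BJ)/def2-SVP, 14.1 kcal/mol at B3LYP/6-31G(d), 14.6 kcal/mol at B3LYP-D3(BJ)/def2-TZVP, 18.5 kcal/mol at ωB97X-D/def2-TZVP and 18.2 kcal/mol at ωB97M-V/def2-TZVP.

B: Counted against the level of the geometries?

A: Take the first comparison: in electronic energy in the gas phase, the change from B3LYP-D3(BJ)/def2-SVP to B3LYP/6-31G(d)//B3LYP-D3(BJ)/def2-SVP raises the barrier, counted from the reactant at its lowest located minimum, by 2.2 kcal/mol. Next, in electronic energy in the gas phase, the change from B3LYP-D3(BJ)/def2-SVP to B3LYP-D3(BJ)/def2-TZVP//B3LYP-D3(BJ)/def2-SVP raises the barrier, counted from the reactant at its lowest located minimum, by 2.7 kcal/mol. Finally, in electronic energy in the gas phase, the change from B3LYP-D3(BJ)/def2-SVP to ωB97X-D/def2-TZVP//B3LYP-D3(BJ)/def2-SVP raises the barrier, counted from the reactant at its lowest located minimum, by 6.6 kcal/mol.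

B: And with a continuum around the molecule?

A: With acetonitrile, going from the gas phase to a conductor-like polarizable continuum model of acetonitrile at B3LYP-D3(BJ)/def2-SVP, in electronic energy, moves the barrier, counted from the reactant at its lowest located minimum, by 0.8 kcal/mol: the two values count as about the same. Next, going from the gas phase to the SMD (solvation model based on density) continuum model of acetonitrile at B3LYP-D3(BJ)/def2-SVP, in electronic energy, moves the barrier, counted from the reactant at its lowest located minimum, by 0.0 kcal/mol: the two values count as about the same. With toluene, going from the gas phase to a conductor-like polarizable continuum model of toluene at B3LYP-D3(BJ)/def2-SVP, in electronic energy, moves the barrier, counted from the reactant at its lowest located minimum, by 0.5 kcal/mol: the two values count as about the same. Then, going from the gas phase to the SMD (solvation model based on density) continuum model of toluene at B3LYP-D3(BJ)/def2-SVP, in electronic energy, moves the barrier, counted from the reactant at its lowest located minimum, by 0.1 kcal/mol: the two values count as about the same.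

B: Where does the step lead?

A: The path comes to a reaction energy of -7.6 kcal/mol between the minima at the two ends of the path, in electronic energy at ωB97M-V/def2-TZVP//B3LYP-D3(BJ)/def2-SVP in the gas phase. It also shows a reaction energy of -11.2 kcal/mol between the minima at the two ends of the path, in electronic energy at B3LYP-D3(BJ)/def2-SVP in the gas phase. The step has a reaction energy of -2.0 kcal/mol between the separate, relaxed molecules of the two sides, in electronic energy at ωB97M-V/def2-TZVP//B3LYP-D3(BJ)/def2-SVP in the gas phase. The blind forecast of -12.0 kcal/mol for the reaction energy in electronic energy between the separate, relaxed molecules of the two sides at ωB97M-V/def2-TZVP//B3LYP-D3(BJ)/def2-SVP in the gas phase proved 10.0 kcal/mol too low.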